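In `CC[CH:9]=[N+:2]=[N-:5].C[C:6]1=[CH:8]C1>>CC[C@H:9]1[N:2]=[N:5][C@H:8]2C[C@@:6]12C`, C9 of the diazo partner carries an ethyl group and one hydrogen and is drawn doubly bonded to N2. N2 bears a positive formal charge and is doubly bonded to the terminal N5, which bears a negative formal charge. The other partner is a cyclopropene: C6 carries a methyl group, C8 carries one hydrogen, the two share the ring double bond, and a methylene carbon completes the three-membered ring. Each partner offers two ends. C9 and N5 are the ends of the three-atom diazo chain, and C6 and C8 are the ends of the double bond. Two pairings are open on the drawn reactants, and the product `CC[C@H:9]1[N:2]=[N:5][C@H:8]2C[C@:6]21C` shows which one is taken: C9 is bonded to C6, and N5 is bonded to C8. The ethyl-bearing carbon therefore stands next to the methyl-bearing carbon, and the terminal nitrogen stands on the ring carbon that keeps its hydrogen. The product holds a five-membered ring made of C9, N2, N5, C8 and C6, with the nitrogen pair drawn doubly bonded, and this ring shares an edge with the three-membered ring. C6 is now bonded to four carbons: those of its methyl group, C9, C8 and the methylene carbon. C9 bears the ethyl group, one hydrogen, N2 and C6, and C8 bears one hydrogen, N5, C6 and the methylene carbon. All three are drawn as stereocentres with a defined configuration, and no atom of the product bears a formal charge. At the saddle point the reacting atoms C9, N2, N5, C8 and C6 form a ring of five atoms. How high does this saddle point lie?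

Each number in a solvent rests on single points at the gas-phase geometries, in electronic energy at B3LYP-D3(BJ)/def2-SVP, and is set against the gas phase; the barrier is counted from the complex of the two partners; up to 0.5 kcal/mol counts as about the same. For this cycloaddition the calculation gives a barrier of 10.9 kcal/mol in the gas phase. For acetonitrile, the conductor-like model raises the barrier by 0.1 kcal/mol; SMD raises it by 0.2 kcal/mol: both count as about the same as in the gas phase. For toluene, the conductor-like model raises the barrier by 0.1 kcal/mol; SMD raises it by 0.4 kcal/mol: both count as about the same as in the gas phase. Acetonitrile and toluene leave the barrier about where the other does, 0.0 kcal/mol apart, both in the conductor-like model. By charge is meant the IAO charge. The labelled atoms are C9, N2 and N5 of the diazo unit and C6 and C8 of the ring double bond, and at them C9-C6 forms, N5-C8 forms, C9-N2 drops to a single bond and C6-C8 drops to a single bond. The labelled atoms bear 0.23 e less charge, whatever its sign, at the transition state than at the reactant end of the path. Of every 100 steps computed alike whose labelled atoms bear over 0.10 e less charge, signs aside, at the transition state, acetonitrile in the conductor-like model lowers the barrier in 31, leaves it about the same in 35 and raises it in 34: this step is one of the 35 with about the same barrier; in SMD acetonitrile leaves this step's barrier about the same.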